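The question is how high the barrier of this step stands, and how that number depends on the kind of energy and on the starting point of the count. In `C=CC[N+:8](=[CH2:9])[O-:6].CC(C)O[CH:7]=[CH2:1]>>C=CC[N:8]1[CH2:9][C@H:7](OC(C)C)[CH2:1][O:6]1`, N8 carries an allyl group and O6, and C9 on N8 is a bare methylene end. On the alkene, C7 bears the isopropoxy group and C1 is the terminal methylene end. The new bonds are C9-C7 and O6-C1, and a ring of five atoms closes through N8, C9, C7, C1 and O6.

The step drawn here, read from left to right, is a 1,3-dipolar cycloaddition of a nitrone to an alkene.

The forecaster reasoned that a nitrone with a bare carbon end was small and reactive, which should help keep the barrier in check. It reasoned that the alkoxy group pushed electron density onto C1. The forecaster expected this orientation to cost something, since the alkene would rather send C1 toward C9. The forecaster also expected an exothermic step, since two new sigma bonds would replace the carbon-carbon pi bond and the pi system of the nitrone.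

Placing the saddle point on an energy scale needs a convention. For all that comes next, unless the sentence names something else, read every energy as electronic energy at ωB97M-V/def2-TZVP on geometries from B3LYP-D3(BJ)/def2-SVP in the gas phase and every barrier as measured from the separated molecules. The calculation then arrives at a barrier that comes to 17.1 kcal/mol in electronic energy above the separated molecules at ωB97M-V/def2-TZVP//B3LYP-D3(BJ)/def2-SVP in the gas phase. As for the height of this climb, the blind forecast of 15.5 kcal/mol for the barrier in electronic energy above the separated molecules at ωB97M-V/def2-TZVP//B3LYP-D3(BJ)/def2-SVP in the gas phase turned out 1.6 kcal/mol too low, which counts as a hit.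

Now the kinds of energy, one after the next. The first addition brings a barrier that comes to 18.1 kcal/mol in electronic energy with zero-point energy above the separated molecules at ωB97M-V/def2-TZVP//B3LYP-D3(BJ)/def2-SVP in the gas phase. Enthalpy comes out as a barrier that comes to 17.5 kcal/mol in enthalpy above the separated molecules at ωB97M-V/def2-TZVP//B3LYP-D3(BJ)/def2-SVP in the gas phase.

The free energy of activation is the difference in Gibbs free energy between the transition state and the starting point, at a stated temperature and standard state.

In the harmonic treatment the saddle point stands at a barrier that comes to 30.8 kcal/mol in free energy (harmonic, 1 atm) above the separated molecules at ωB97M-V/def2-TZVP//B3LYP-D3(BJ)/def2-SVP in the gas phase. The treatment of the low modes brings a barrier that comes to 31.7 kcal/mol in free energy (low modes after Grimme, 1 atm) above the separated molecules at ωB97M-V/def2-TZVP//B3LYP-D3(BJ)/def2-SVP in the gas phase. The change of standard state then leads to a barrier that comes to 28.9 kcal/mol in free energy (harmonic, 1 M) above the separated molecules at ωB97M-V/def2-TZVP//B3LYP-D3(BJ)/def2-SVP in the gas phase, and its counterpart is a barrier that comes to 29.9 kcal/mol in free energy (low modes after Grimme, 1 M) above the separated molecules at ωB97M-V/def2-TZVP//B3LYP-D3(BJ)/def2-SVP in the gas phase.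

Every count so far began at the separated molecules. The two partners can also meet in a complex, and this minimum at the reactant end of the path is a starting point of its own. That zero yields a barrier that comes to 23.1 kcal/mol in electronic energy above the complex of the two partners at ωB97M-V/def2-TZVP//B3LYP-D3(BJ)/def2-SVP in the gas phase. In free energy it yields a barrier that comes to 25.2 kcal/mol in free energy (harmonic, 1 atm) above the complex of the two partners at ωB97M-V/def2-TZVP//B3LYP-D3(BJ)/def2-SVP in the gas phase, and the other treatment of the low modes yields a barrier that comes to 24.7 kcal/mol in free energy (low modes after Grimme, 1 atm) above the complex of the two partners at ωB97M-V/def2-TZVP//B3LYP-D3(BJ)/def2-SVP in the gas phase.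

Counted from the complex of the two partners the barrier in electronic energy at B3LYP-D3(BJ)/def2-SVP in the gas phase is 8.5 kcal/mol higher than counted from the separated molecules. Keep basis-set superposition in mind: with a double-zeta basis, partners that sit close use each other's basis functions, so the complex and the saddle point both come out a few kcal/mol too low relative to the separated molecules.

Where the step leads is the last matter. The path ends with a reaction energy that comes to -19.8 kcal/mol in electronic energy between the minima at the two ends of the path at B3LYP-D3(BJ)/def2-SVP in the gas phase. The two minima also show a reaction energy that comes to -26.0 kcal/mol in electronic energy between the minima at the two ends of the path at ωB97M-V/def2-TZVP//B3LYP-D3(BJ)/def2-SVP in the gas phase. The free molecules show a reaction energy that comes to -32.0 kcal/mol in electronic energy between the separate, relaxed molecules of the two sides at ωB97M-V/def2-TZVP//B3LYP-D3(BJ)/def2-SVP in the gas phase. The blind forecast of -31.0 kcal/mol for the reaction energy in electronic energy between the separate, relaxed molecules of the two sides at ωB97M-V/def2-TZVP//B3LYP-D3(BJ)/def2-SVP in the gas phase turned out 1.0 kcal/mol too high, which counts as a hit.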